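How far does the barrier of this step differ from one level of theory to another?

Begin with the ring of atoms in which the bonds change, and read it off the reaction as drawn: `Clc1ccc([CH:6]=[N+:2]=[N-:7])cc1.c1coc(C[C:3]#[CH:4])n1>>Clc1ccc([C@H:6]2[N:2]=[N:7][CH:4]=[C:3]2Cc2ncco2)cc1`. At the saddle point the reacting atoms form a ring of five atoms: C6, N2 and N7 of the diazo molecule, C3 and C4 of the alkyne. The step drawn here, read from left to right, is a 1,3-dipolar cycloaddition of a diazo compound to an alkyne.

Now look at what each atom carries. C6 bears the chlorophenyl ring and one hydrogen. C3 is the inner alkyne carbon, joined to a methylene group that leads on to the oxazole ring, and C4 is the terminal alkyne carbon with its hydrogen. Two bonds form, C6-C3 and N7-C4. In the drawing, C6-N2 drops to a single bond, and C3-C4, triple on the left, stands double on the right. The drawn product holds a new five-membered ring.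

The saddle point and the minima on both sides were optimised at B3LYP-D3(BJ)/def2-SVP. Each other level here is a single point on those structures. What does going to each of them do to the barrier? And how high is the barrier at each one?

Unless the sentence names something else, read every energy as electronic energy at B3LYP-D3(BJ)/def2-SVP in the gas phase and every barrier as measured from the separated molecules.

Start with the level that shares its basis set with the geometry's own level: from B3LYP-D3(BJ)/def2-SVP to ωB97X-D/def2-SVP//B3LYP-D3(BJ)/def2-SVP the barrier, counted from the separated molecules, rises by 3.2 kcal/mol; both barriers are in electronic energy in the gas phase. The second single point keeps that method and changes the basis set: from B3LYP-D3(BJ)/def2-SVP to ωB97X-D/def2-TZVP//B3LYP-D3(BJ)/def2-SVP the barrier, counted from the separated molecules, rises by 6.9 kcal/mol; both barriers are in electronic energy in the gas phase. The third keeps this basis set and changes the method: from B3LYP-D3(BJ)/def2-SVP to ωB97M-V/def2-TZVP//B3LYP-D3(BJ)/def2-SVP the barrier, counted from the separated molecules, rises by 4.9 kcal/mol; both barriers are in electronic energy in the gas phase.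

Now for the barriers themselves, in the same order. The geometry's own level is the starting point, with a barrier that comes to 8.3 kcal/mol in electronic energy above the separated molecules at B3LYP-D3(BJ)/def2-SVP in the gas phase. The first single point has a barrier that comes to 11.5 kcal/mol in electronic energy above the separated molecules at ωB97X-D/def2-SVP//B3LYP-D3(BJ)/def2-SVP in the gas phase. The second brings a barrier that comes to 15.2 kcal/mol in electronic energy above the separated molecules at ωB97X-D/def2-TZVP//B3LYP-D3(BJ)/def2-SVP in the gas phase. The third comes with a barrier that comes to 13.2 kcal/mol in electronic energy above the separated molecules at ωB97M-V/def2-TZVP//B3LYP-D3(BJ)/def2-SVP in the gas phase.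

What about the energy gap between the two drawn sides? The geometry's own level carries a -53.6 kcal/mol reaction energy in electronic energy between the separate, relaxed molecules of the two sides at B3LYP-D3(BJ)/def2-SVP in the gas phase. The first single point has a -60.4 kcal/mol reaction energy in electronic energy between the separate, relaxed molecules of the two sides at ωB97X-D/def2-SVP//B3LYP-D3(BJ)/def2-SVP in the gas phase. The second brings a -54.5 kcal/mol reaction energy in electronic energy between the separate, relaxed molecules of the two sides at ωB97X-D/def2-TZVP//B3LYP-D3(BJ)/def2-SVP in the gas phase. The third comes with a -56.0 kcal/mol reaction energy in electronic energy between the separate, relaxed molecules of the two sides at ωB97M-V/def2-TZVP//B3LYP-D3(BJ)/def2-SVP in the gas phase.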